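A: Begin with the groups in `c1ccccc1-[c:7]1[cH:3]c(O)c(c(o1)=O)[C@@H](SCc1ccccc1)CC(C)C.[CH3:2]>>c1cc(CS[C@@H](CC(C)C)C2=C([C@@H:3]([C:7](c3ccccc3)OC2=O)[CH3:2])O)ccc1`. C3 bears one hydrogen and stands between C7 and the ring carbon with the hydroxyl group. C7 bears the phenyl group and the ring oxygen. The thioether side chain sits on the next ring carbon beyond the hydroxyl group.

B: Which bonds change between the two sides?

A: The new bond is C3-C2, joining the methyl radical's carbon to C3. C3-C7 falls to a single bond, and the product is drawn with C7 as the radical carbon. The change drawn is an addition of a small carbon radical to a carbon of a six-membered aromatic ring.

B: What would one expect from the structures alone?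

A: The forecaster reasoned that a radical at C7 would be benzylic and helped by the lone pair of the ring oxygen. It expected C3 to be open to attack, with only a hydrogen on it.

B: And against the step?

A: The forecaster thought the ring would lose delocalisation on addition. It reasoned that C3 would be electron-rich, and it expected small polar help from the methyl radical. The forecaster reasoned from methyl addition to a styrene-type alkene, and it expected these costs to raise that barrier somewhat.

B: And the saddle point?

A: The forecaster pictured an early transition state, and it expected a long forming C3-C2 bond there.

B: What does the optimised structure have?

A: The saddle point has C3-C2 of length 2.26 Å in the transition structure. The forecast of 2.30 Å for C3-C2 came out 0.04 Å too long.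

B: And the ring bond across the three structures?

A: The computation shows a C3-C7 length of 1.35 Å at the path's start, a C3-C7 distance of 1.37 Å at the saddle point and a C3-C7 distance of 1.49 Å at the product end of the path.

B: How high is the barrier?

A: The measure is gas-phase electronic energy, from the separated molecules. Both energies and geometries come from OrbMol v2, which is a neural network potential. The step carries a barrier of 5.5 kcal/mol. The blind guess of 6.5 kcal/mol for the barrier proved 1.0 kcal/mol too high. The barrier belongs to one initial conformer.

B: And the two sides of the step?

A: They show a -28.9 kcal/mol reaction energy, between the separated, relaxed molecules of the two sides. The potential was trained to match ωB97M-V in def2-TZVPD. A shift fitted to DFT on like steps raised the energy of the separated reactants by four tenths of a kcal/mol.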